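In `C[C:2]1=[CH:4]C[CH:9]=[CH:7]1.c1coc(C[CH:6]=[O:8])n1>>C[C:2]1=[CH:7][C@@H:9]2C[C@H:4]1[C@H:6](Cc1ncco1)[O:8]2`, two bonds have to be made, C4-C6 and C9-O8. As drawn, from left to right, this step is a hetero-Diels-Alder reaction of a diene with a heterodienophile. The five-membered ring of `C[C:2]1=[CH:4]C[CH:9]=[CH:7]1` carries a methyl group on C2 and holds two double bonds, C4-C2 and C7-C9, with a methylene unit linking C4 to C9. `[O:8]=[CH:6]Cc1ncco1` is an aldehyde: C6 is doubly bonded to O8, and a methylene unit links C6 to a five-membered ring of carbon, nitrogen and oxygen atoms. C4-C2 drops to a single bond, C7-C9 drops to a single bond and C6-O8 drops to a single bond, while C2-C7 rises to a double bond. In the product, three bridges link C4 and C9: the methylene unit, the pair C2 and C7, and the pair C6 and O8.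

At the saddle point the reacting atoms form a ring of six atoms, and its shape is endo. This saddle point and the minima on both sides were optimised at B3LYP-D3(BJ)/def2-SVP; every other level here is a single point on those geometries. How high is the barrier, and what is the energy of the whole step? The setting, unless another is named: electronic energy, B3LYP-D3(BJ)/def2-SVP, the gas phase, with a barrier measured from the separated molecules. The calculation arrives at a barrier of 11.2 kcal/mol at B3LYP-D3(BJ)/def2-SVP in the gas phase, in electronic energy, above the separated molecules. For the whole step it yields a -14.8 kcal/mol reaction energy at B3LYP-D3(BJ)/def2-SVP in the gas phase, in electronic energy, between the separate, relaxed molecules of the two sides.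

What do the single points at PBE0-D3(BJ)/def2-TZVP give for the same two quantities? They return a barrier of 11.7 kcal/mol at PBE0-D3(BJ)/def2-TZVP//B3LYP-D3(BJ)/def2-SVP in the gas phase, in electronic energy, above the separated molecules. In electronic energy in the gas phase, the change from B3LYP-D3(BJ)/def2-SVP to PBE0-D3(BJ)/def2-TZVP//B3LYP-D3(BJ)/def2-SVP moves the barrier, counted from the separated molecules, by 0.5 kcal/mol: the two values count as about the same. The whole step comes out as a -17.9 kcal/mol reaction energy at PBE0-D3(BJ)/def2-TZVP//B3LYP-D3(BJ)/def2-SVP in the gas phase, in electronic energy, between the separate, relaxed molecules of the two sides.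

What does ωB97M-V/def2-TZVP give on these geometries? Its single points return a barrier of 15.8 kcal/mol at ωB97M-V/def2-TZVP//B3LYP-D3(BJ)/def2-SVP in the gas phase, in electronic energy, above the separated molecules. In electronic energy in the gas phase, the change from B3LYP-D3(BJ)/def2-SVP to ωB97M-V/def2-TZVP//B3LYP-D3(BJ)/def2-SVP raises the barrier, counted from the separated molecules, by 4.6 kcal/mol. The whole step comes out as a -16.0 kcal/mol reaction energy at ωB97M-V/def2-TZVP//B3LYP-D3(BJ)/def2-SVP in the gas phase, in electronic energy, between the separate, relaxed molecules of the two sides.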